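I read the drawing first. The step as drawn is `N#Cc1cccc([C@:3]23O[C@H:5]([CH:4]=[CH:1]2)[C:6](C(F)(F)F)=[C:2]3C(F)(F)F)c1>>N#Cc1cccc(-[c:3]2o[cH:5][c:6](C(F)(F)F)[c:2]2C(F)(F)F)c1.[CH:1]#[CH:4]`. C3 is a bridgehead. It carries the aryl ring with its cyano group, and it is bonded to the bridging oxygen, to C2 and to C1. C5 is the other bridgehead. It carries a hydrogen, and it is bonded to the same oxygen, to C6 and to C4. C2 and C6 share a double bond, and each bears a trifluoromethyl group. C1 and C4 share the other double bond, and each bears a hydrogen. Two bonds break: C3-C1 and C5-C4. That frees C1 and C4 as acetylene. The furan that stays has a five-membered ring holding the oxygen. As drawn, from left to right, this step is a retro-Diels-Alder loss of an alkyne from a 7-oxanorbornadiene to a furan.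

Now the expectations from these structures. The forecaster reasoned that a leaving alkyne without withdrawing groups would not make the fragmentation easy. It reasoned that breaking two carbon-carbon bonds at once should still cost real energy. The forecaster judged that the two breaking bonds would differ. C3 should stabilise any positive or radical character through the ring oxygen and the aryl group. The forecaster mistakenly held that C5 would offer only its hydrogen, though C5 is bonded to the same ring oxygen and lacks only the aryl group. The forecaster expected C3-C1 to run ahead of C5-C4 along the path. It pictured a single stage with no intermediate. It expected a central transition state, with both bridge bonds stretched.

I commit to following the path now. Energies are given in electronic energy at B3LYP-D3(BJ)/def2-SVP in the gas phase, unless something else is named, and a barrier is counted from the minimum at the reactant end of the path. By bond order is meant the Wiberg bond order in the IAO basis, by charge the IAO charge. I watch C3-C1 and C5-C4 on the climb. 28% into the stretch of the path in which the bonds change, the electronic energy at B3LYP-D3(BJ)/def2-SVP in the gas phase stands at 24.0 kcal/mol above the minimum at the reactant end of the path; C3-C1 is 1.97 Å long (bond order 0.66), C5-C4 is 1.81 Å long (0.76).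

Where does the transition state lie? The transition state comes at 52% of the stretch of the path in which the bonds change. The blind forecast that the transition state would be central holds: the two breaking bonds have made 59% of their change in bond order at the transition state, on average: by that measure (under 40% early, over 60% late) it is central; where it lies on the way, in per cent of the stretch, is another measure.

How high is the climb? One calculated answer is a barrier in electronic energy above the minimum at the reactant end of the path at ωB97M-V/def2-TZVP//B3LYP-D3(BJ)/def2-SVP in the gas phase that comes to 39.9 kcal/mol. The path itself has a barrier in electronic energy above the minimum at the reactant end of the path at B3LYP-D3(BJ)/def2-SVP in the gas phase that comes to 34.2 kcal/mol. The blind forecast of 30.0 kcal/mol for the barrier in electronic energy above the minimum at the reactant end of the path at B3LYP-D3(BJ)/def2-SVP in the gas phase lies 4.2 kcal/mol under the calculated value.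

Do the two breaking bonds change together or one after the other? C3-C1 reaches half of its change at 43% of the stretch of the path in which the bonds change, and C5-C4 reaches half of its change at 48% of that stretch. The blind forecast that C3-C1 would change before C5-C4 along the path has the numbers leaning in its favour: they put C3-C1 ahead, though not by enough on every measure for a firm call.

What remains is the shape of the path. The forecast that the path would run in one stage holds: the path has a single stage.

I turn back to C3-C1 and C5-C4 on the way down. 77% into the stretch of the path in which the bonds change, the electronic energy at B3LYP-D3(BJ)/def2-SVP in the gas phase stands at 26.5 kcal/mol above the minimum at the reactant end of the path; C3-C1 is 2.42 Å long (bond order 0.12), C5-C4 is 2.33 Å long (0.15). The point at 77% of that stretch is not the path's end: its energy stands 19.8 kcal/mol above the minimum at the product end of the path. The whole step carries a 6.7 kcal/mol reaction energy in electronic energy between the minima at the two ends of the path at B3LYP-D3(BJ)/def2-SVP in the gas phase.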